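`c1ccc(O/[CH:1]=[CH:4]\[CH2:2][O:7][CH:8]=[CH2:9])cc1`

C9-C1 forms and O7-C2 breaks: those are the two bonds to be made and broken. The new bond joins the end carbon of the vinyl group to the carbon that bears the phenoxy group, and the lost one is the ether link between O7 and the methylene carbon. The whole change reads `c1ccc(O/[CH:1]=[CH:4]\[CH2:2][O:7][CH:8]=[CH2:9])cc1>>c1ccc(O[C@@H:1]([CH2:9][CH:8]=[O:7])[CH:4]=[CH2:2])cc1`.

The starting material is `C=COC/C=C\Oc1ccccc1`, or with its labels `c1ccc(O/[CH:1]=[CH:4]\[CH2:2][O:7][CH:8]=[CH2:9])cc1`. It is an open chain with two ether oxygens. The unlabelled oxygen links a phenyl ring to C1, an alkene carbon with one hydrogen. C1 is double-bonded to C4, which also has one hydrogen and is joined to the methylene carbon C2. The phenoxy group and C2 are drawn on the same side of that double bond. C2 is bonded to O7, and O7 carries the vinyl group: C8, with one hydrogen, double-bonded to the terminal methylene C9. Read along the chain, the reacting atoms run C1, C4, C2, O7, C8, C9, and they form a ring of six atoms at the transition state.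

In the same step, C8-O7 rises to a double bond and C9-C8 drops to a single bond, which turns the vinyl end into an aldehyde. C2-C4 rises to a double bond and C4-C1 drops to a single bond, which moves the alkene to the far end of the three-carbon unit.

The product is `C=C[C@H](CC=O)Oc1ccccc1`, labelled `c1ccc(O[C@@H:1]([CH2:9][CH:8]=[O:7])[CH:4]=[CH2:2])cc1`, an isomer of the starting material. The phenoxy group stays on C1, now a saturated carbon with four different groups: hydrogen, phenoxy, a new vinyl group made of C4 and C2, and a two-carbon arm, C9 then C8, that ends in the aldehyde with O7. No bond of the phenyl ring changes.

For this reaction's class there is a card, counted over 49 reactions that we computed ourselves; as drawn, each is a Claisen-type [3,3]-sigmatropic rearrangement of an allyl vinyl or allyl aryl ether, sulfide or amine, and each has a path that joins its two ends; all of them are computed here along the path that passes through a boat-shaped saddle point, start from a 6-substituted allyl vinyl ether, and vary in the (Z) group on the end carbon of the allyl part. At ωB97M-V/def2-TZVP//B3LYP-D3(BJ)/def2-SVP in the gas phase, all energies are electronic; a barrier counts from the minimum at the reactant end of the path. The card's barriers have a median of 39.8 kcal/mol; eight of ten lie between 37.4 kcal/mol and 41.1 kcal/mol. As an estimate for a member left out, the median of the others has a mean absolute error of 1.4 kcal/mol; for 82% of the members it lies within two kcal/mol. For this reaction the estimate, the median of the other members, is 39.8 kcal/mol. Calculated, the barrier is 38.4 kcal/mol. Among the card's barriers this one lies inside the span that holds eight of ten. The estimate came out 1.4 kcal/mol too high, a miss about as large as the card's mean error of 1.4 kcal/mol. At the saddle point, C9-C1 measures 2.44 Å to 2.52 Å in eight of ten of the card's reactions, 2.49 Å by the card's estimate and 2.50 Å in the calculation; O7-C2 measures 1.97 Å to 2.10 Å in eight of ten of the card's reactions, 2.03 Å by the card's estimate and 2.08 Å in the calculation. By how far its bonds have changed, this is a central transition state.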